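Look first at what sits around the reacting carbons in `O=c1o[cH:4][cH:8][cH:1][cH:3]1.C/[CH:2]=[CH:5]/Br>>C[C@@H:2]1[C@@H:4]2OC(=O)[C@@H:3]([CH:1]=[CH:8]2)[C@H:5]1Br`. In the ring of `O=c1[cH:3][cH:1][cH:8][cH:4]o1`, the carbonyl carbon sits beside C3 and the ring oxygen beside C4, with C1 and C8 joining those two ends. In `C/[CH:2]=[CH:5]/Br`, C2 carries the methyl group and C5 carries the bromine.

As drawn, from left to right, this step is a Diels-Alder reaction of a 2-pyrone with an alkene.

Two new bonds are drawn, C3-C5 and C4-C2, while C2-C5, C1-C3 and C4-C8 drop to single bonds and C1-C8 rises to a double bond in `C[C@H:2]1[C@H:5](Br)[C@@H:3]2[CH:1]=[CH:8][C@H:4]1OC2=O`. The ester link ends up as a bridge between C3 and C4.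

How hard should that be? The forecaster reasoned that the ring oxygen would feed into the carbonyl and spread the electrons of the ring. It expected that spread to be given up on the way to the saddle point, so the climb should be harder than for an open-chain diene. It expected little help from the alkene, since the methyl group would be a weak donor and the bromine only mildly withdrawing. For the overall energy, the forecaster argued that swapping two pi bonds for two sigma bonds should release energy. It expected the lost delocalization and the new bridged ring to eat into that gain.

For the numbers from here on, the level is ωB97M-V/def2-TZVP//B3LYP-D3(BJ)/def2-SVP in the gas phase, the energies are given in electronic energy and a barrier is counted from the separated molecules, unless something else is named. The saddle point of this step stands at a barrier that comes to 22.8 kcal/mol in electronic energy above the separated molecules at ωB97M-V/def2-TZVP//B3LYP-D3(BJ)/def2-SVP in the gas phase. The blind forecast of 29.0 kcal/mol for the barrier in electronic energy above the separated molecules at ωB97M-V/def2-TZVP//B3LYP-D3(BJ)/def2-SVP in the gas phase proved 6.2 kcal/mol too high.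

What happens to that number when the structures stay and the method changes? On the geometries optimised at B3LYP-D3(BJ)/def2-SVP, the saddle point's and those of the minima on both sides, the barrier in electronic energy above the separated molecules in the gas phase comes to 18.6 kcal/mol at B3LYP-D3(BJ)/def2-SVP, 30.1 kcal/mol at B3LYP/6-31G(d), 18.5 kcal/mol at B3LYP-D3(BJ)/6-31G(d), 15.9 kcal/mol at PBE0-D3(BJ)/def2-SVP and 22.8 kcal/mol at ωB97M-V/def2-TZVP. Taken one at a time, going from B3LYP-D3(BJ)/def2-SVP to B3LYP/6-31G(d)//B3LYP-D3(BJ)/def2-SVP, in electronic energy in the gas phase, raises the barrier, counted from the separated molecules, by 11.5 kcal/mol. Next, going from B3LYP-D3(BJ)/def2-SVP to B3LYP-D3(BJ)/6-31G(d)//B3LYP-D3(BJ)/def2-SVP, in electronic energy in the gas phase, moves the barrier, counted from the separated molecules, by 0.1 kcal/mol: the two values count as about the same. The third comparison is this one: going from B3LYP-D3(BJ)/def2-SVP to PBE0-D3(BJ)/def2-SVP//B3LYP-D3(BJ)/def2-SVP, in electronic energy in the gas phase, lowers the barrier, counted from the separated molecules, by 2.7 kcal/mol.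

And what does a solvent model do to the climb? In the first test, going from the gas phase to a conductor-like polarizable continuum model of toluene at B3LYP-D3(BJ)/def2-SVP, in electronic energy, moves the barrier, counted from the separated molecules, by 0.5 kcal/mol: the two values count as about the same. In the second, going from the gas phase to the SMD (solvation model based on density) continuum model of toluene at B3LYP-D3(BJ)/def2-SVP, in electronic energy, moves the barrier, counted from the separated molecules, by 0.7 kcal/mol: the two values count as about the same. The third test brings a different solvent: going from the gas phase to the SMD (solvation model based on density) continuum model of acetonitrile at B3LYP-D3(BJ)/def2-SVP, in electronic energy, moves the barrier, counted from the separated molecules, by 0.6 kcal/mol: the two values count as about the same.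

Where does the step lead? The path shows a reaction energy of -18.4 kcal/mol in electronic energy between the minima at the two ends of the path at B3LYP-D3(BJ)/def2-SVP in the gas phase. The calculation also has a reaction energy of -24.9 kcal/mol in electronic energy between the minima at the two ends of the path at ωB97M-V/def2-TZVP//B3LYP-D3(BJ)/def2-SVP in the gas phase. The step ends with a reaction energy of -31.1 kcal/mol in electronic energy between the separate, relaxed molecules of the two sides at ωB97M-V/def2-TZVP//B3LYP-D3(BJ)/def2-SVP in the gas phase. The blind forecast of -15.0 kcal/mol for the reaction energy in electronic energy between the separate, relaxed molecules of the two sides at ωB97M-V/def2-TZVP//B3LYP-D3(BJ)/def2-SVP in the gas phase proved 16.1 kcal/mol too high.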